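In `CC(C)(C)[C@@H:6]1[CH:9]=[CH:2][CH2:7][N:5]=[N:1]1>>CC(C)(C)/[CH:6]=[CH:9]/[CH:2]=[CH2:7].[N:5]#[N:1]`, a tert-butyl group and one hydrogen sit on C6, which is bonded to N1, while C7, bonded to N5, carries two hydrogens. The step drawn here, read from left to right, is a retro-Diels-Alder loss of dinitrogen from a 3,6-dihydropyridazine to a diene. The reactant is a six-membered ring of four carbons and two nitrogens; read round from C6, the other ring atoms are C9, C2, C7, N5 and N1. It holds two double bonds, C9-C2 between carbons and N5-N1 between the nitrogens, and the saturated carbons C6 and C7 separate them. C9 and C2 bear one hydrogen each, and N5 and N1 bear neither hydrogen nor substituent. C6 is a stereocentre: its four neighbours are the quaternary carbon of the tert-butyl group, the hydrogen, N1 and C9. The tert-butyl group is the one substituent on the ring, and none of its bonds changes. In the step, C6-N1 breaks and C7-N5 breaks; these are the two bonds that tie the nitrogens to the carbon chain. C6-C9 rises to a double bond, C2-C7 rises to a double bond, and C9-C2 drops to a single bond. N5-N1 rises to a triple bond. Two molecules result: dinitrogen, `N#N`, and the open-chain diene `[CH2:7]=[CH:2]/[CH:9]=[CH:6]/C(C)(C)C`. In the diene, C6 bears the tert-butyl group and one hydrogen and has ceased to be a stereocentre, the tert-butyl group and C2 are drawn trans across C6-C9, and C7 is a terminal methylene. On geometries from B3LYP-D3(BJ)/def2-SVP throughout: electronic energies in the gas phase, with barriers from the reactant at its lowest located minimum. This step's barrier is 11.0 kcal/mol at M06-2X/def2-TZVP and 12.2 kcal/mol at ωB97M-V/def2-TZVP: it moves by +1.2 kcal/mol. In its class, 326 steps computed alike, the same change comes to +1.1 kcal/mol in the median and to between +0.9 kcal/mol and +1.5 kcal/mol in eight of ten: this step lies inside that span. Add the class's median to a barrier at M06-2X/def2-TZVP: in eight of ten or more of these steps the sum lay within 0.4 kcal/mol of the barrier at ωB97M-V/def2-TZVP; on a next step of the class allow for as much. For this step the sum is 12.1 kcal/mol and the barrier at ωB97M-V/def2-TZVP 12.2 kcal/mol: 0.1 kcal/mol apart, within the allowance.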